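How high is the barrier of this step, if one saddle point can be quoted with so many different numbers?

Begin with what sits on the reacting atoms in `C[Si](C)(C)[C:4]1=[C:3](C)[N:9](C)[C:1](=[O:2])[C:6]1=O>>C[Si](C)(C)[C:4](/[C:3](C)=[N:9]/C)=[C:6]=O.[C-:1]#[O+:2]`. The ring on the left side has five atoms. N9 carries a methyl group, C3 carries a methyl group, and C4 carries the trimethylsilyl group. C1 carries O2 and stands between N9 and C6, and C6 carries a second carbonyl oxygen. Both N9-C1 and C1-C6 break, so C1 leaves with O2 as carbon monoxide. N9-C3 and C6-C4 each rise to a double bond, C1-O2 rises to a triple bond, and C4-C3 drops to a single bond.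

As drawn, from left to right, this step is a loss of carbon monoxide from a pyrrole-2,3-dione to an imidoylketene.

The forecaster reasoned that the climb should pay for an amide bond and a dione bond breaking together before the ketene has formed. The forecaster thought the conjugation lost between N9 and C1 should be the main cost of the whole step. The forecaster expected the trimethylsilyl group on C4 to stabilise the ketene. It expected carbon monoxide to keep the step from being strongly uphill.

Now we can put figures on the question. For what follows, energies are given in electronic energy at ωB97M-V/def2-TZVP//B3LYP-D3(BJ)/def2-SVP in the gas phase, unless something else is named, and a barrier is counted from the reactant at its lowest located minimum. The saddle point stands at a barrier in electronic energy above the reactant at its lowest located minimum at ωB97M-V/def2-TZVP//B3LYP-D3(BJ)/def2-SVP in the gas phase that comes to 44.0 kcal/mol. The blind forecast of 38.0 kcal/mol for the barrier in electronic energy above the reactant at its lowest located minimum at ωB97M-V/def2-TZVP//B3LYP-D3(BJ)/def2-SVP in the gas phase came out 6.0 kcal/mol too low.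

Let us walk through the kinds of energy for this one saddle point. The next entry is a barrier in electronic energy with zero-point energy above the reactant at its lowest located minimum at ωB97M-V/def2-TZVP//B3LYP-D3(BJ)/def2-SVP in the gas phase that comes to 40.8 kcal/mol. Then comes a barrier in enthalpy above the reactant at its lowest located minimum at ωB97M-V/def2-TZVP//B3LYP-D3(BJ)/def2-SVP in the gas phase that comes to 41.5 kcal/mol. After that stands a barrier in free energy (harmonic, 1 atm) above the reactant at its lowest located minimum at ωB97M-V/def2-TZVP//B3LYP-D3(BJ)/def2-SVP in the gas phase that comes to 39.8 kcal/mol. The treatment of the low modes brings a barrier in free energy (low modes after Grimme, 1 atm) above the reactant at its lowest located minimum at ωB97M-V/def2-TZVP//B3LYP-D3(BJ)/def2-SVP in the gas phase that comes to 40.2 kcal/mol.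

The standard state of a free energy for dissolved molecules is a fixed reference concentration, unit molarity, in place of a reference pressure. On that reference we have a barrier in free energy (harmonic, 1 M) above the reactant at its lowest located minimum at ωB97M-V/def2-TZVP//B3LYP-D3(BJ)/def2-SVP in the gas phase that comes to 39.8 kcal/mol. Its partner is a barrier in free energy (low modes after Grimme, 1 M) above the reactant at its lowest located minimum at ωB97M-V/def2-TZVP//B3LYP-D3(BJ)/def2-SVP in the gas phase that comes to 40.2 kcal/mol.

The next question is the level of theory. With the saddle point and the minima on both sides kept as optimised at B3LYP-D3(BJ)/def2-SVP, the barrier in electronic energy above the reactant at its lowest located minimum in the gas phase comes to 46.2 kcal/mol at B3LYP-D3(BJ)/def2-SVP, 43.7 kcal/mol at B3LYP-D3(BJ)/6-31G(d), 53.5 kcal/mol at PBE0-D3(BJ)/def2-SVP, 52.6 kcal/mol at ωB97X-D/def2-SVP and 44.0 kcal/mol at ωB97M-V/def2-TZVP. Each of these can also be set against the level of the geometry. In electronic energy in the gas phase, the change from B3LYP-D3(BJ)/def2-SVP to B3LYP-D3(BJ)/6-31G(d)//B3LYP-D3(BJ)/def2-SVP lowers the barrier, counted from the reactant at its lowest located minimum, by 2.5 kcal/mol. In electronic energy in the gas phase, the change from B3LYP-D3(BJ)/def2-SVP to PBE0-D3(BJ)/def2-SVP//B3LYP-D3(BJ)/def2-SVP raises the barrier, counted from the reactant at its lowest located minimum, by 7.3 kcal/mol. In electronic energy in the gas phase, the change from B3LYP-D3(BJ)/def2-SVP to ωB97X-D/def2-SVP//B3LYP-D3(BJ)/def2-SVP raises the barrier, counted from the reactant at its lowest located minimum, by 6.4 kcal/mol.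

Last comes the surrounding medium. Going from the gas phase to a conductor-like polarizable continuum model of toluene at B3LYP-D3(BJ)/def2-SVP, in electronic energy, raises the barrier, counted from the reactant at its lowest located minimum, by 2.6 kcal/mol. Going from the gas phase to the SMD (solvation model based on density) continuum model of toluene at B3LYP-D3(BJ)/def2-SVP, in electronic energy, raises the barrier, counted from the reactant at its lowest located minimum, by 4.0 kcal/mol. Going from the gas phase to a conductor-like polarizable continuum model of acetonitrile at B3LYP-D3(BJ)/def2-SVP, in electronic energy, raises the barrier, counted from the reactant at its lowest located minimum, by 4.9 kcal/mol. Going from the gas phase to the SMD (solvation model based on density) continuum model of acetonitrile at B3LYP-D3(BJ)/def2-SVP, in electronic energy, raises the barrier, counted from the reactant at its lowest located minimum, by 6.2 kcal/mol.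

And where does the step lead? The path closes with a 26.7 kcal/mol reaction energy in electronic energy between the minima at the two ends of the path at ωB97M-V/def2-TZVP//B3LYP-D3(BJ)/def2-SVP in the gas phase. Beside it stands a 36.3 kcal/mol reaction energy in electronic energy between the minima at the two ends of the path at B3LYP-D3(BJ)/def2-SVP in the gas phase. The final entry is a 25.3 kcal/mol reaction energy in electronic energy between the separate, relaxed molecules of the two sides at ωB97M-V/def2-TZVP//B3LYP-D3(BJ)/def2-SVP in the gas phase. As for where the step ends, the blind forecast of 10.0 kcal/mol for the reaction energy in electronic energy between the separate, relaxed molecules of the two sides at ωB97M-V/def2-TZVP//B3LYP-D3(BJ)/def2-SVP in the gas phase came out 15.3 kcal/mol too low.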